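Notes to self on `CC[C:3](=[O:6])[O:5][CH2:7][NH2:4]>>[NH:4]=[CH2:7].CC[C:3]([OH:6])=[O:5]`. Seeing the structures, the forecaster thought of the thermal fragmentation of an ester into an acid and an alkene, with nitrogen where the hydrogen-bearing carbon would be.

What the drawings say, so I can find it again. The reactant `CC[C:3](=[O:6])[O:5][CH2:7][NH2:4]` has an ester oxygen O5 bonded to the methylene carbon C7, and C7 carries the amino nitrogen N4 with its hydrogen H4. In the products `[CH2:7]=[NH:4]` and `CC[C:3](=[O:5])[OH:6]`, the former H4 sits on O6, which was the carbonyl oxygen. O6-H4 forms, N4-H4 breaks, C7-O5 breaks. C7-N4 rises to a double bond, C3-O5 rises to a double bond, and C3-O6 drops to a single bond. The reacting atoms form a ring of six atoms at the transition state.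

The forecaster's reasoning toward the barrier: it reasoned that the lone pair on N4 weakens the bond from C7 to O5 in the reactant. It expected the nitrogen to feed electron density into C7 as O5 departs, so that not much positive charge would build up there. The forecaster argued that a hydrogen on nitrogen should be given up to a basic carbonyl oxygen with greater ease than a hydrogen on carbon. Both effects were expected to put the barrier well under that of a plain ester fragmentation. The ethyl group on C3 was thought to be a spectator.

For the geometry, the forecaster pictured the bond from C7 to O5 as stretched and expected its loss of bond order to be partly done. It expected H4 to sit between N4 and O6, somewhat closer to the oxygen, because it thought the basicity of the oxygen drives the transfer. With both events judged about equally complete, the forecaster concluded that the transition state would be central.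

The saddle point and the energies are the RGD1 data set's: electronic energies at B3LYP-D3/TZVP in the gas phase, each side as the set optimised it, each molecule on its own. The set assigned the saddle point to this reaction with a trained classifier and reports no path followed from it at a DFT level. Bond orders (Wiberg, IAO basis) and IAO charges are ours, at B3LYP-D3(BJ)/def2-SVP on the set's geometries.

Geometry comes before energies. For the new bond to hydrogen, the optimised saddle point has O6-H4 measuring 1.39 Å at the transition state, beside N4-H4 measuring 1.15 Å. The guess that H4 would sit closer to the oxygen did not hold. The forecast of 1.25 Å for O6-H4 was 0.14 Å too short, which counts as a hit. The bond between the methylene carbon and the ester oxygen comes out as C7-O5 measuring 2.26 Å. On that distance: the forecast of 1.95 Å for C7-O5 was 0.31 Å too short.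

Now the bond orders. The ring holds O6-H4 with a bond order of 0.29, N4-H4 with a bond order of 0.59 and C7-O5 with a bond order of 0.21. The carboxyl part has C3-O5 with a bond order of 1.51 and C3-O6 with a bond order of 1.39, and the imine part has C7-N4 with a bond order of 1.70. As shares of each bond's change: O6-H4 has made 34% of its change in bond order, and N4-H4 has made 35% of its change in bond order. For the heavy-atom bond, C7-O5 has made 75% of its change in bond order. At the transition state, C7-O5 is further along than O6-H4. The two events are thus further apart than the forecaster guessed in judging them about equally complete. The three forming and breaking bonds have made 48% of their change in bond order on average at the transition state, and the calculation attaches a synchronicity of 0.72 at the transition state. As for where the saddle point lies, the blind forecast that the transition state would be central holds: this is a central transition state.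

Energies. The fragmentation has a reaction energy of 19.2 kcal/mol. The way back shows a reverse barrier of 5.6 kcal/mol above the separate products. In the forward direction the computed climb is a barrier above the reactant that comes to 24.8 kcal/mol. The blind forecast of 31.0 kcal/mol for the barrier was 6.2 kcal/mol too high.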